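How far does the barrier of this step depend on the level of theory, if the structures stay as they are?

Start with the bonds in `Fc1c(F)c(F)c([N:2]=[N+:8]=[N-:1])c(F)c1F.COC(=O)[CH:3]=[CH2:5]>>COC(=O)[C@H:3]1[N:1]=[N:8][N:2](c2c(F)c(F)c(F)c(F)c2F)[CH2:5]1`. Two new bonds have to form: N2-C5 and N1-C3. N2 is the azide nitrogen that carries the pentafluorophenyl ring, and C5 is the methylene end of the alkene. N1 is the terminal nitrogen of the azide, and C3 is the alkene carbon that carries the ester group. No bond has to break outright. N2-N8 drops to a single bond, and C5-C3 drops to a single bond. Walk round the drawn product and you pass N1, N8, N2, C5 and C3, a ring of five atoms.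

The step drawn here, read from left to right, is a 1,3-dipolar cycloaddition of an azide to an alkene.

At the saddle point the reacting atoms form a ring of five atoms. That saddle point and the minima on both sides were optimised at B3LYP-D3(BJ)/def2-SVP in the gas phase. The two other levels, PBE0-D3(BJ)/def2-TZVP and ωB97X-D/6-311+G(d,p), are single points on those same geometries. So what happens to the barrier when only the level changes? Which way does each change of level shift it, and by how much? And what becomes of the reaction energy?

For the numbers that come, energies are given in electronic energy at B3LYP-D3(BJ)/def2-SVP in the gas phase and a barrier is counted from the separated molecules, unless something else is named.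

Take the shifts one level at a time. In electronic energy in the gas phase, the change from B3LYP-D3(BJ)/def2-SVP to PBE0-D3(BJ)/def2-TZVP//B3LYP-D3(BJ)/def2-SVP raises the barrier, counted from the separated molecules, by 2.7 kcal/mol. Now the other single-point level. In electronic energy in the gas phase, the change from B3LYP-D3(BJ)/def2-SVP to ωB97X-D/6-311+G(d,p)//B3LYP-D3(BJ)/def2-SVP raises the barrier, counted from the separated molecules, by 5.0 kcal/mol.

With the shifts told, we can turn to the barriers themselves, in the same order of levels, beginning with the level of the geometry. The saddle point carries a barrier of 9.2 kcal/mol above the separated molecules, in electronic energy at B3LYP-D3(BJ)/def2-SVP in the gas phase. Next comes a barrier of 11.9 kcal/mol above the separated molecules, in electronic energy at PBE0-D3(BJ)/def2-TZVP//B3LYP-D3(BJ)/def2-SVP in the gas phase. Then comes a barrier of 14.2 kcal/mol above the separated molecules, in electronic energy at ωB97X-D/6-311+G(d,p)//B3LYP-D3(BJ)/def2-SVP in the gas phase.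

The other end of the path is the product ring, and the same question applies there. What is the energy of the whole step, level by level? From the two reactants to the product, the calculation finds a -24.5 kcal/mol reaction energy between the separate, relaxed molecules of the two sides, in electronic energy at B3LYP-D3(BJ)/def2-SVP in the gas phase. The second entry is a -27.6 kcal/mol reaction energy between the separate, relaxed molecules of the two sides, in electronic energy at PBE0-D3(BJ)/def2-TZVP//B3LYP-D3(BJ)/def2-SVP in the gas phase. The third entry is a -28.4 kcal/mol reaction energy between the separate, relaxed molecules of the two sides, in electronic energy at ωB97X-D/6-311+G(d,p)//B3LYP-D3(BJ)/def2-SVP in the gas phase.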